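The forecaster could see the drawn structures, the list of changing bonds and the level of theory; no energy, distance or bond order of the calculation was available to it. The step is `C[C:1](CN[CH:4]([C:6]#N)[OH:5])=[CH2:3]>>C[C:1](CN[CH:4]=[O:5])([C:6]#N)[CH3:3]`. The reactant `[CH2:3]=[C:1](C)CN[CH:4]([OH:5])[C:6]#N` carries a hydroxyl group and a cyano group on C4, and a terminal alkene, C1 and C3, in the same chain. In the product `C[C:1]([CH3:3])([C:6]#N)CN[CH:4]=[O:5]` the cyano carbon C6 sits on C1, the former H5 sits on C3, and C4 and O5 belong to a formyl group on nitrogen. Four bonds are exchanged between the two drawings. C3-H5 forms and C1-C6 forms. O5-H5 breaks and C4-C6 breaks. C4-O5 rises to a double bond, and C1-C3 drops to a single bond. The six reacting atoms C3, C1, C6, C4, O5 and H5 make up a ring at the transition state.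

From these structures the forecaster reasoned that the barrier would be high despite a strong driving force. It thought that carbon should be a poor bridging atom compared with hydrogen, and that the bond holding the cyano group would have to be weakened a good deal between its two termini. The forecaster argued that the nitrogen on C4 would help to loosen C4-C6, and that the new bond at the substituted carbon C1 would be costly to make. The hydrogen shift was expected to be the easy event once the carbon transfer had begun. The forecaster concluded that the transition state should be central. It expected C4-C6 to be appreciably lengthened there, and it expected C3-H5 to be clearly longer than a normal carbon-hydrogen bond.

At the saddle point the calculation gives 1.23 Å for C3-H5 and 2.19 Å for C1-C6 and 1.43 Å for O5-H5 and 1.77 Å for C4-C6 at the transition state. For what follows, bond orders are Wiberg bond orders in the IAO basis and charges are IAO charges, at B3LYP-D3(BJ)/def2-SVP on the data set's geometries. On the two bonds to hydrogen: C3-H5 has made 62% of its change in bond order at the transition state, and O5-H5 has made 68% of its change in bond order. On the two bonds to the cyano carbon: C1-C6 has made 28% of its change in bond order, and C4-C6 has made 38% of its change in bond order. Set against each other, C3-H5 is further along than C1-C6 at the transition state, and at the transition state, C4-C6 is less advanced than O5-H5. Over the whole ring, the four forming and breaking bonds have made 49% of their change in bond order on average at the transition state, and the calculation gives a synchronicity of 0.78 at the transition state. The two bonds that change only in order show a bond order of 1.31 for C4-O5 at the transition state and a bond order of 1.30 for C1-C3.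

The remaining question is how high the saddle point lies. For the energies, the level is B3LYP-D3/TZVP in the gas phase and the energies are given in electronic energy, unless something else is named; a barrier is counted from the reactant as the data set optimised it on its own. The saddle point and the energies, at B3LYP-D3/TZVP, come from the RGD1 data set, which assigned the saddle point to this reaction with a trained classifier and reports no path followed from it at a DFT level; ours, on the data set's geometries, are the bond orders and charges, at B3LYP-D3(BJ)/def2-SVP. The calculation gives a 62.4 kcal/mol barrier in electronic energy at B3LYP-D3/TZVP in the gas phase (above the reactant as the data set optimised it on its own). Between the two sides it gives a reaction energy in electronic energy at B3LYP-D3/TZVP in the gas phase (between the molecules of the two sides, each as the data set optimised it on its own) that comes to -33.9 kcal/mol. For the back reaction it gives a 96.3 kcal/mol reverse barrier in electronic energy at B3LYP-D3/TZVP in the gas phase (above the product as the data set optimised it on its own).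

On the position of the transition state: the blind forecast that the transition state would be central holds: the saddle point is central. On the forming bond to hydrogen: the blind forecast of 1.40 Å for C3-H5 at the transition state is 0.17 Å longer than the calculated value. On the breaking bond to the cyano carbon: the forecast of 1.95 Å for C4-C6 is 0.18 Å longer than the calculated value. On the barrier: the blind forecast of 40.0 kcal/mol for the barrier in electronic energy at B3LYP-D3/TZVP in the gas phase (above the reactant as the data set optimised it on its own) lies 22.4 kcal/mol under the calculated value.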